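In `c1n[cH:9][n:6][n:1][cH:2]1.COB(OC)[C:5]#[CH:4]>>COB(OC)[c:5]1[cH:9]nc[cH:2][cH:4]1.[N:1]#[N:6]`, C2-C4 and C9-C5 have to be made, and C2-N1 and N6-C9 have to be broken. The step drawn here, read from left to right, is a Diels-Alder reaction of a triazine or pyridazine with an alkyne in which dinitrogen leaves in the same kinetic step. From the saddle point the path followed at this level leads down to the aromatic ring and dinitrogen and passes the bicyclic adduct's geometry without stopping at a minimum. The ring molecule is a six-membered ring of three nitrogens and three carbons. N1 and N6 are neighbours in it, C2 is bonded to N1 and C9 to N6, and each of these two carbons carries one hydrogen. C2 and C9 stand opposite each other across the ring, with N1 and N6 on one side and the third nitrogen and the remaining ring carbon on the other. The partner is an alkyne with a triple bond between C4 and C5: C4 carries a hydrogen, and C5 carries a boron atom with two methoxy groups. The new ring is a pyridine built from C2, C4, C5, C9, the third nitrogen and the remaining carbon, in which C5 bears the boron group and C2, C4 and C9 each bear a hydrogen. N1 and N6 leave joined to each other as dinitrogen. Gas phase, electronic energies, barriers from the separated molecules; the geometries come from B3LYP-D3(BJ)/def2-SVP. At B3LYP-D3(BJ)/def2-SVP this step's barrier is 16.5 kcal/mol, at ωB97M-V/def2-TZVP 21.2 kcal/mol: a move by +4.7 kcal/mol. Computed alike, 296 steps of its class show a median move of +4.1 kcal/mol; between +3.0 kcal/mol and +6.4 kcal/mol fall eight of ten moves: this step lies inside that span. What to allow for on a next step of this class computed alike: 2.3 kcal/mol around the barrier at B3LYP-D3(BJ)/def2-SVP with the class's median added, as in eight of ten or more of these steps. This step's own barriers, 16.5 kcal/mol at B3LYP-D3(BJ)/def2-SVP and 21.2 kcal/mol at ωB97M-V/def2-TZVP, differ by 4.7 kcal/mol; adding the median gives 20.6 kcal/mol and leaves 0.6 kcal/mol: within the allowance. This step belongs to the 296 steps counted.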